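Which bonds have to be made and broken in `CC(C)[N:4]=[N+:7]=[N-:1].C[C:5]#[C:6]Br>>CC(C)[n:4]1[n:7][n:1][c:5](C)[c:6]1Br`? The step drawn here, read from left to right, is a 1,3-dipolar cycloaddition of an azide to an alkyne. Two bonds form, N4-C6 and N1-C5, and the drawing shows no bond that breaks.

What does the azide bring? It is a chain of three nitrogens. N4 carries the isopropyl group, N7 has the formal positive charge, and the terminal N1 has the formal negative charge.

What sits on the alkyne? C5 carries a methyl group and C6 a bromine atom, and a triple bond joins C6 to C5.

Which way round do the two molecules meet? N4, with its isopropyl group, bonds to C6, with its bromine. The terminal N1 bonds to C5, with its methyl group.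

What does the product look like? It is a five-membered ring of three nitrogens and two carbons, with no formal charges, and the isopropyl group and the bromine stand on neighbouring ring atoms. The triple bond C6-C5 and the double bonds N4-N7 and N7-N1 of the reactants are drawn in the product as bonds of that ring.

The barriers told here are electronic energies, all at B3LYP-D3(BJ)/def2-SVP; each barrier stands above the separated molecules; the structures are the gas-phase ones throughout, and a solvent model is laid on them in single-point calculations. The barrier of this step is 14.4 kcal/mol in the gas phase, 16.4 kcal/mol in a conductor-like polarizable continuum model of acetonitrile; that makes a shift of +2.0 kcal/mol. Among the steps counted for the class, 486 in all, the shift of the barrier has +2.0 kcal/mol as its median and +1.0 kcal/mol to +3.1 kcal/mol as the span of eight in ten; this step is one of the counted; it lies within that span. If a further step of this class is in question, the estimate of the barrier in the conductor-like model of acetonitrile is the value in the gas phase plus 2.0 kcal/mol; that estimate has a margin of 1.1 kcal/mol, the span's greatest distance from the median; such a margin leaves the continuum model's own error aside; at 1.1 kcal/mol the margin is over half of the median's 2.0 kcal/mol: the rule says which way the barrier shifts rather than how far. Put to this step, the rule gives 14.4 kcal/mol plus 2.0 kcal/mol, or 16.4 kcal/mol: to the tenth the barrier computed in the conductor-like model of acetonitrile; with nothing added the gap would be 2.0 kcal/mol.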